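`[CH2:4]1[CH:1]([CH2:6][CH2:5][N:8]([C@@H:2](C)C[C@H](NC(N2CCN(C)CC2)=O)c2ccccc2)[CH2:7]1)[n:3]1c(C)nnc1C(C)C`

The ring C6-C5-N8-C7-C4-C1 is the part of this molecule that moves, and the rest of the structure travels with it.

`[CH2:4]1[CH:1]([CH2:6][CH2:5][N:8]([C@@H:2](C)C[C@H](NC(N2CCN(C)CC2)=O)c2ccccc2)[CH2:7]1)[n:3]1c(C)nnc1C(C)C`

What happens here is a piperidine ring leaving its chair.

The bonds stay as they are from start to finish, and only the fold of the ring alters. Its substituents sit at opposite ends. C1 holds a triazole through the ring nitrogen N3, and that triazole bears a methyl group and an isopropyl group. N8 holds C2, a stereocentre with a methyl group of its own and a chain. That chain runs through a methylene to a carbon holding a phenyl ring and a urea, and the urea ends in a methylpiperazine. The ring carbons C4, C7, C5 and C6 carry hydrogens alone.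

Both geometries and energies were produced by the neural network potential OrbMol v2.

Here is what I wanted to settle from the drawing. Which way do the substituents on N8 and C1 point at the start? What shape does the ring have at each end of the step? How much pucker does the ring keep on the way across? What happens to the geometry at N8, the one ring atom with a branching nitrogen centre? What does the step cost in energy?

From the chair the ring passes to a twist-boat. In the chair, C2 on N8 is equatorial and N3 on C1 is equatorial. At the saddle point the total pucker of the ring comes to 0.58 Å; it is 0.59 Å in the chair and 0.74 Å in the twist-boat. The sum of the three bond angles at N8 is about 335° in the chair, 342° at the transition state and about 345° in the twist-boat.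

The potential imitates ωB97M-V in def2-TZVPD.

All the energies in this note are on that footing, with the whole side chain carried along.

The measure is gas-phase electronic energy, from the starting minimum.

The step from chair to twist-boat has a barrier of 10.8 kcal/mol.

The path was followed from one initial conformer.

The second minimum sits 7.8 kcal/mol above the first. The ring then pays 3.0 kcal/mol for the reverse step.

The opposite chair lies beyond this step and was not computed.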